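Here is the step on the board today: `CC(=O)c1cc[n:1]cc1.CC[C@H:2](C)[Cl:5]>>CC[C@@H:2](C)[n+:1]1ccc(C(C)=O)cc1.[Cl-:5]`. At first sight the forecaster reasoned that N1 would attack C2 from the side opposite Cl5. As drawn, from left to right, this step is a Menshutkin-type alkylation of an azine at nitrogen by an alkyl halide. Partner A is `CC(=O)c1cc[n:1]cc1`, which bears N1, and partner B is `CC[C@H:2](C)[Cl:5]`, which bears C2 and Cl5.

Now put yourself in the forecaster's chair, with the structures and nothing else. What would make this step slow? The forecaster reasoned that the ethyl and methyl groups on C2 would make the approach to that carbon harder. It thought that chloride would be only a moderate leaving group. The forecaster argued that the acetyl group on the ring would draw electron density away and make N1 a weaker nucleophile. All of this should push the barrier up. And what might help? The forecaster expected the polar medium to stabilise the polarised transition state and the ionic product. It reasoned that the barrier would also have to include the cost of bringing two molecules together.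

Then you turn to the geometry. The forecaster pictured a fairly symmetric transition state. It expected C2-Cl5 to be stretched beyond its normal length and N1-C2 to be still long. The forecaster concluded from the weakened nucleophile and the polar medium that the transition state would be central, with the forming and the breaking bond about equally advanced.

Now open the calculation. It locates a saddle point with a single imaginary frequency of 313i cm-1. Take the bond that breaks, C2-Cl5. The path begins with a C2-Cl5 distance of 1.86 Å at the reactant end of the path, and the saddle point shows a C2-Cl5 distance of 2.50 Å at the transition state. The forecast of 2.50 Å for C2-Cl5 is exactly the calculated value and counts as a hit. And the bond that forms, N1-C2? The saddle point has an N1-C2 distance of 2.36 Å. The forecast of 2.20 Å for N1-C2 is 0.16 Å shorter than the calculated value. For comparison, the path ends with an N1-C2 distance of 1.50 Å at the product end of the path.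

Lengths alone tell you only so much, so let us bring in bond orders and charges. Charges are IAO charges and bond orders are Wiberg bond orders in the IAO basis, at B3LYP-D3(BJ)/ma-def2-SVP (with p functions on hydrogen). The saddle point carries a bond order of 0.21 for N1-C2 at the transition state and a bond order of 0.36 for C2-Cl5. N1-C2 has covered 23% of the way to its product bond order, and C2-Cl5 has covered 61% of the way to its product bond order. That puts C2-Cl5 ahead, contrary to the forecaster's guess that the two bonds would be about equally advanced. The two forming and breaking bonds have made 42% of their change in bond order on average. The blind forecast that the transition state would be central holds: the saddle point is central. At the transition state, N1-C2 is less advanced than C2-Cl5, and along the path C2-Cl5 changes before N1-C2. Along the path the bonds change in one stage.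

Where does the charge go? Follow the three reacting atoms in turn. Cl5 carries -0.22 e on Cl5 at the reactant end of the path and then -0.72 e on Cl5 at the transition state. C2 carries -0.03 e on C2 at the reactant end of the path and then 0.15 e on C2 at the transition state. N1 carries -0.31 e on N1 at the reactant end of the path and then -0.22 e on N1 at the transition state. Between the partners, partner A has given up 0.17 e of charge at the transition state, and partner B has taken up 0.17 e of charge at the transition state.

Next, look at the frontier orbitals of the separate partners. The gap from the HOMO of partner B to the LUMO of partner A at B3LYP-D3(BJ)/ma-def2-SVP (with p functions on hydrogen), 5.8 eV, is smaller than the gap from the HOMO of partner A to the LUMO of partner B at B3LYP-D3(BJ)/ma-def2-SVP (with p functions on hydrogen), 7.6 eV.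

That leaves the energies, so you need to know what they mean here. What follows is free energy (low modes after Grimme, 1 atm) at ωB97M-V/def2-TZVP on geometries from B3LYP-D3(BJ)/ma-def2-SVP (with p functions on hydrogen) in a conductor-like polarizable continuum model of acetonitrile wherever nothing else is named, with each barrier counted from the separated molecules; the geometries were optimised in that medium too. What does it cost to bring each partner to its geometry at the saddle point? The electronic distortion energy of partner B at B3LYP-D3(BJ)/ma-def2-SVP (with p functions on hydrogen) in a conductor-like polarizable continuum model of acetonitrile, 20.8 kcal/mol, is larger than that of partner A, 0.1 kcal/mol. Against that cost stands an electronic interaction energy of -8.7 kcal/mol between the two distorted partners at the transition state at B3LYP-D3(BJ)/ma-def2-SVP (with p functions on hydrogen) in a conductor-like polarizable continuum model of acetonitrile. For the step as a whole, the calculation has a reaction energy of -1.6 kcal/mol in free energy (low modes after Grimme, 1 atm) between the separate, relaxed molecules of the two sides at ωB97M-V/def2-TZVP//B3LYP-D3(BJ)/ma-def2-SVP (with p functions on hydrogen) in a conductor-like polarizable continuum model of acetonitrile. And how high is the climb itself? On the geometries optimised at B3LYP-D3(BJ)/ma-def2-SVP (with p functions on hydrogen), the saddle point's and those of the minima on both sides, the barrier in free energy (low modes after Grimme, 1 atm) above the separated molecules in a conductor-like polarizable continuum model of acetonitrile comes to 24.3 kcal/mol at B3LYP-D3(BJ)/ma-def2-SVP (with p functions on hydrogen), 27.7 kcal/mol at B3LYP-D3(BJ)/def2-TZVP, 32.0 kcal/mol at PBE0-D3(BJ)/def2-TZVP, 32.4 kcal/mol at ωB97X-D/def2-TZVP and 32.6 kcal/mol at ωB97M-V/def2-TZVP. The blind forecast of 27.0 kcal/mol for the barrier in free energy (low modes after Grimme, 1 atm) above the separated molecules at ωB97M-V/def2-TZVP//B3LYP-D3(BJ)/ma-def2-SVP (with p functions on hydrogen) in a conductor-like polarizable continuum model of acetonitrile lies 5.6 kcal/mol under the calculated value.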